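Two methyl groups and a furan ring sit on the reacting carbons of this reaction: `C[C:9]#[N+:4][CH2-:2].C[C:7]#[C:3]c1ccoc1>>C[C:9]1=[N:4][CH2:2][C:7](C)=[C:3]1c1ccoc1`. C9 bears one methyl group and C7 bears the other. C3 bears the furan ring, and C2 bears two hydrogens and no other group. The furan ring is joined to C3 through a ring carbon that has no bond to the ring oxygen.

What kind of molecule brings C9 and C2? The nitrile ylide `C[C:9]#[N+:4][CH2-:2]` is a chain that runs from its methyl group through C9 to N4 and on to C2. N4 is triply bonded to C9 and carries a formal positive charge. C2, a methylene end, carries a formal negative charge. Each of the two reacting atoms of this molecule therefore has the charged nitrogen as a neighbour.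

And what brings C3 and C7? The alkyne `C[C:7]#[C:3]c1ccoc1` has its triple bond at C3-C7, with a methyl group at one end and the furan ring at the other.

What does the step do with these two molecules?

As drawn, from left to right, this step is a 1,3-dipolar cycloaddition of a nitrile ylide to an alkyne.

Which atoms meet? Two bonds form, C9-C3 and C2-C7. C9-C3 is the new bond between the methyl-bearing carbon of the ylide and the furan-bearing carbon of the alkyne. C2-C7 is the new bond between the methylene end and the methyl-bearing carbon of the alkyne. No connection between atoms is lost. C3-C7, a triple bond in the alkyne, is a double bond in the product `C[C:9]1=[N:4][CH2:2][C:7](C)=[C:3]1c1ccoc1`. The carbon-nitrogen triple bond of the ylide is likewise a double bond in the product, and the two formal charges are gone.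

What does the product contain? It is a five-membered ring of four carbons and one nitrogen.

Around that ring run C9, N4, C2, C7 and C3. C2 is now a methylene group between N4 and C7. C3 stands between C9 and C7, each of which bears a methyl group, and C3 keeps the furan ring as its substituent. The atoms of the furan ring carry no labels, and none of its bonds is drawn as forming or breaking.

How far a bond has come means the share that it has made of its change in Wiberg bond order between the path's two ends; energies are electronic, at B3LYP-D3(BJ)/def2-SVP, in the gas phase, counted from the complex of the two partners. This step's barrier is 13.1 kcal/mol and its reaction energy -85.3 kcal/mol. The saddle point in numbers: C9-C3 2.46 Å (bond order 0.18) and C2-C7 2.49 Å (bond order 0.21). At the saddle point the two forming bonds have come 19% of their way on the mean; its class, 207 steps computed alike, has a median of 19%, with eight of ten from 16% to 20%: this step lies at that median. Of these steps the half with a reaction energy of -86.8 kcal/mol or under has its saddle points at a median of 18%, the other half at 19%: within a point of each other: in this class the two halves do not part; this step is of the less downhill half. Taken class by class, 167 classes computed alike: the classes' saddle points lie at a median of 26% in the third with the most downhill median reaction energies (-107.9 kcal/mol to -35.0 kcal/mol), 39% in the middle third, 51% in the third at the uphill end (-7.8 kcal/mol to +38.4 kcal/mol); this step's class, at -86.8 kcal/mol, belongs to the first third; for related steps textbooks know this direction, the more downhill the earlier the saddle point, as the Hammond postulate. A next step of this step's class has 3 points to allow for around the class's median: eight of ten or more of its steps keep within that.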